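Which bonds change in the step `C[CH:9]=[N+:8]=[N-:7].CC[C:2]#[C:6]C>>CC[C:2]1=[C:6](C)[C@H:9](C)[N:8]=[N:7]1`, where does its transition state lie, how high is its barrier and where does the step end?

On the diazo side, C9 carries a methyl group and one hydrogen and stands next to N8, and N7 is the terminal nitrogen. On the alkyne side, C2 carries an ethyl group and C6 carries a methyl group. Partner A is `C[CH:9]=[N+:8]=[N-:7]`, which bears N7, N8 and C9, and partner B is `C[C:6]#[C:2]CC`, which bears C2 and C6. The step drawn here, read from left to right, is a 1,3-dipolar cycloaddition of a diazo compound to an alkyne.

Two bonds form: C9-C6 and N7-C2. No bond breaks. C9-N8 drops to a single bond. The triple bond C6-C2 appears as a double bond in the product. The product ring holds five atoms.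

The forecaster reasoned that the carbon end of the diazo compound should be the nucleophilic terminus. It reasoned that the filled orbital of this dipole should meet the empty orbital of the alkyne, so that C9-C6 should lead. The forecaster thought that an alkyne with only alkyl groups would be a poor acceptor, and it reasoned that counting from the complex would add to the barrier. It expected C9-C6 to be clearly shorter than N7-C2 at the transition state, with C9-C6 the more advanced bond.

Now the saddle point, where the reacting atoms form a ring of five atoms. The optimised structure has C9-C6 at 2.28 Å and N7-C2 at 2.32 Å at the transition state, and its vibrations include a single imaginary frequency of 445i cm-1. On the carbon-carbon contact, the blind forecast of 2.27 Å for C9-C6 at the transition state turned out 0.01 Å too short, which counts as a hit. The forecast of 2.55 Å for N7-C2 turned out 0.23 Å too long.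

How far has each bond come at this point? Bond orders are Wiberg bond orders in the IAO basis and charges are IAO charges, at B3LYP-D3(BJ)/def2-SVP. The bond order of C9-C6 at the transition state, 0.29, and that of N7-C2, 0.24, are about the same. C9-C6 has covered 29% of the way to its product bond order at the transition state, and N7-C2 has covered 23% of the way to its product bond order. The blind forecast that C9-C6 would be further along than N7-C2 at the transition state has the numbers leaning in its favour: they put C9-C6 ahead, though not by enough on every measure for a firm call. The bonds already present in the partners show a C9-N8 bond order of 1.31 at the transition state, a C6-C2 bond order of 2.50 and an N8-N7 bond order of 2.27. On average the two forming bonds stand at 26% of their change in bond order, and the transition state is early. The path runs in one stage.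

How high is the barrier? The level is B3LYP-D3(BJ)/def2-TZVP//B3LYP-D3(BJ)/def2-SVP in the gas phase, the energies are given in electronic energy and a barrier is counted from the complex of the two partners, unless something else is named. The calculation gives a barrier of 19.8 kcal/mol at B3LYP-D3(BJ)/def2-TZVP//B3LYP-D3(BJ)/def2-SVP in the gas phase, in electronic energy, above the complex of the two partners. The blind forecast of 16.0 kcal/mol for the barrier in electronic energy above the complex of the two partners at B3LYP-D3(BJ)/def2-TZVP//B3LYP-D3(BJ)/def2-SVP in the gas phase turned out 3.8 kcal/mol too low.

What does it cost to bend each partner into shape? The electronic distortion energy of partner B at B3LYP-D3(BJ)/def2-SVP in the gas phase, 10.9 kcal/mol, is smaller than that of partner A, 16.8 kcal/mol. Set against that cost stands an electronic interaction energy of -13.3 kcal/mol between the two distorted partners at the transition state at B3LYP-D3(BJ)/def2-SVP in the gas phase.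

Where does the step end? The path closes with a -44.9 kcal/mol reaction energy at B3LYP-D3(BJ)/def2-TZVP//B3LYP-D3(BJ)/def2-SVP in the gas phase, in electronic energy, between the minima at the two ends of the path. This step's reaction energy is better taken from ωB97M-V/def2-TZVP, which on the same geometries gives -53.0 kcal/mol.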